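`COC/[C:3](C)=[S+:7]/[O-:8].COC(=O)[CH:5]=[CH2:9]>>COC[C@@:3]1(C)[S:7][O:8][C@H:5](C(=O)OC)[CH2:9]1`

`C/[C:3](CC#N)=[S+:7]\[O-:8].COC(=O)[CH:5]=[CH2:9]>>COC(=O)[C@H:5]1[O:8][S:7][C@:3](C)(CC#N)[CH2:9]1`

One class holds both reactions shown: taken from left to right as drawn, either one is a 1,3-dipolar cycloaddition of a sulfine (a thiocarbonyl oxide) to an alkene.

What stays the same in the methoxymethyl member and the cyanomethyl member is the alkene on the left-hand side, with its methoxycarbonyl group on C5 and its methylene end at C9, and the core of the sulfine beside it, in which C3 is doubly bonded to S7 and S7, formally positive, carries O8, formally negative. C3 also bears a methyl group in both. On the right-hand side of each reaction stands one neutral molecule, with a five-membered ring running C3, S7, O8, C5, C9 and back to C3. That ring has two bonds that the left-hand side lacks: C3-C9 forms, and O8-C5 forms. The double bond C3-S7 drops to a single bond, and the double bond C9-C5 drops to a single bond. The formal charges on S7 and O8 are gone. One group differs between the two members: the methoxymethyl member has a methoxymethyl group where the cyanomethyl member has a cyanomethyl group. On the left-hand side this group stands directly on C3, an atom whose bonds change. On the right-hand side it stands on the same atom, now a ring carbon bonded to S7 and C9.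

Structures are not part of the comparison: reactants and products are those optimised at B3LYP-D3(BJ)/def2-SVP for both levels; only the level changes; the reaction energies stay electronic and in the gas phase; lower means further towards the negative; at 1.0 kcal/mol or less apart, two reaction energies are too close to call; either member's reaction energy is a difference between the separate, relaxed molecules of the two sides: right-hand side less left-hand side.

The methoxymethyl member's reaction energy at B3LYP/def2-SVP amounts to -30.2 kcal/mol, the cyanomethyl member's to -28.5 kcal/mol; the two differ by 1.7 kcal/mol, with the methoxymethyl member the lower.

Taken at B3LYP-D3(BJ)/def2-SVP, the reaction energy is -37.0 kcal/mol in the methoxymethyl member's case and -36.9 kcal/mol in the cyanomethyl member's; with a difference of 0.1 kcal/mol no lower member is named.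

The cyanomethyl member's reaction energy less the methoxymethyl member's equals the energy of an exchange on paper, in which the cyanomethyl member's reaction runs forwards and the methoxymethyl member's backwards.

The shifts from B3LYP/def2-SVP to B3LYP-D3(BJ)/def2-SVP are -6.8 kcal/mol (the methoxymethyl member) and -8.4 kcal/mol (the cyanomethyl member); the difference was +1.7 kcal/mol and becomes +0.1 kcal/mol: a change of 1.6 kcal/mol.

For this class the count runs over 480 pairs, which draw on 376 reactions: a pair's difference changes by a median of 0.5 kcal/mol, against 9.4 kcal/mol for a reaction energy alone, both as sizes; in eight pairs out of ten the change is 1.2 kcal/mol or less; a lower member can be named at B3LYP/def2-SVP in 372 pairs: at B3LYP-D3(BJ)/def2-SVP the same member is lower in 347, the other in none, and the call is too close in 25; this pair was itself counted.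

For one more pair from the class, the difference at B3LYP/def2-SVP is kept as the estimate at B3LYP-D3(BJ)/def2-SVP, with 1.2 kcal/mol either way covering eight cases out of ten; the lower member stays the lower in 347 of 372 pairs that can be ranked; single reaction energies are shifted at least twice as much, 9.4 kcal/mol against 0.5 kcal/mol in the median; the accuracy of either level is not what these counts test.

This pair's own difference changes by 1.6 kcal/mol between the two settings, outside the rule's 1.2 kcal/mol; at B3LYP/def2-SVP the lower reaction energy belongs to the methoxymethyl member; at B3LYP-D3(BJ)/def2-SVP the call is too close.

How often such an estimate holds was counted on some computed cases of the class; for further cases it may hold less often.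

Oxidised sulfur needs a larger basis than def2-SVP. B3LYP-D3(BJ)/def2-SVP puts the reaction energies too low: on the same geometries ωB97M-V/def2-TZVP gives -29.8 kcal/mol for the methoxymethyl member and -30.5 kcal/mol for the cyanomethyl member.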